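In the reactant `C/[CH:4]=[C:2](/N)N[CH2:3][C:8](=O)O` the methylene carbon C3 sits between a nitrogen and the carboxyl carbon C8. That nitrogen is bonded to C2, which also carries a free amino group and is drawn with a double bond to C4. C4 bears a methyl group and one hydrogen.

In the product `C[C@@H:4]([C:8](=O)O)[C@:2]1(N)N[CH2:3]1` the carboxyl group stands on C4, and C2, C3 and the nitrogen between them make up a ring of three atoms. Reading one drawing against the other, C3-C8 breaks, C8-C4 forms, C3-C2 forms, and C2-C4 drops to a single bond. The four carbons C2, C3, C4 and C8 are the reacting atoms, and at the transition state they form a ring of four atoms.

What would one expect from the drawings alone? The forecaster reasoned that the carboxyl carbon could reach its new partner only once its old bond had stretched. It therefore expected the loss of the old bond to come ahead of the ring closure. The forecaster pictured two stages through one saddle point, with the carboxyl shift expected on the way up and the ring closure expected on the way down. The forecaster judged the transition state to be central, since in its view much breaking should be done there while the ring should still be open. It expected a high barrier, since a carbon-carbon single bond would have to break with no good leaving group.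

Two conventions are needed for the walk along the path. For the bonds, charges are IAO charges and bond orders are Wiberg bond orders in the IAO basis. For the energies, barriers are counted from the minimum at the reactant end of the path; unless something else is named they are given in electronic energy, in the gas phase, at B3LYP-D3(BJ)/def2-SVP.

Where do the three bonds around the carboxyl carbon and the methylene carbon stand on the way up? Here the thing to watch is the distance from C8 to each of its two partners: 24% into the stretch of the path in which the bonds change, the electronic energy at B3LYP-D3(BJ)/def2-SVP in the gas phase stands at 45.2 kcal/mol above the minimum at the reactant end of the path; C3-C2 is 2.24 Å long (bond order 0.02), C8-C4 is 1.92 Å long (0.41), C3-C8 is 1.60 Å long (0.90).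

Which bond change opens the sequence? In the calculation, along the path C8-C4 changes before C3-C8, and along the path C8-C4 changes before C3-C2. The forecaster's guess that C3-C8 would have to stretch before C8 could reach C4 does not hold. On the pair that the carboxyl carbon leaves and the ring needs: the blind forecast that C3-C8 would change before C3-C2 along the path has the numbers leaning for it: they put C3-C8 ahead in bond-order change, though not by enough on every measure for a firm call.

Where does the top of the path lie? The calculation finds that the transition state lies at 59% of the stretch of the path in which the bonds change. The blind forecast that the transition state would be central holds: judged by how far the bond changes have come, the transition state is central.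

How high is that top? The path's own level yields a barrier of 69.4 kcal/mol in electronic energy above the minimum at the reactant end of the path at B3LYP-D3(BJ)/def2-SVP in the gas phase. A single-point energy on the same geometries gives a barrier of 66.2 kcal/mol in electronic energy above the minimum at the reactant end of the path at ωB97M-V/def2-TZVP//B3LYP-D3(BJ)/def2-SVP in the gas phase. As to the height, the blind forecast of 56.0 kcal/mol for the barrier in electronic energy above the minimum at the reactant end of the path at B3LYP-D3(BJ)/def2-SVP in the gas phase lies 13.4 kcal/mol under the calculated value.

What remains to look at beyond the top is the gap between C3 and C2, where the small ring has to close, and the gap between C3 and the departing C8: 75% into the stretch of the path in which the bonds change, the electronic energy at B3LYP-D3(BJ)/def2-SVP in the gas phase stands at 60.9 kcal/mol above the minimum at the reactant end of the path; C3-C2 is 1.94 Å long (bond order 0.51), C8-C4 is 1.52 Å long (0.93), C3-C8 is 2.25 Å long (0.19).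

Does the path fall into separate parts? Regarding its shape, the blind forecast that the path would run in two stages does not hold: along the path the bonds change in one stage.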